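Student: What can I read from the structures of this step, atom by atom?

Tutor: Start from the drawing, `CC(=O)c1cccc(-[n:1]2[n:7][c:3](C)[o:6][c:4]2=O)c1>>CC(=O)c1cccc([N-:1][N+:7]#[C:3]C)c1.O=[C:4]=[O:6]`, where a benzene ring sits on N1 and a methyl group sits on C3. The step drawn here, read from left to right, is a loss of carbon dioxide from a 1,3,4-oxadiazol-2(3H)-one to a nitrile imine.

Take the reactant, `CC(=O)c1cccc(-[n:1]2[n:7][c:3](C)[o:6][c:4]2=O)c1`, and go round its five-membered ring: N1, N7, C3, O6, C4 and back to N1. C4 carries a carbonyl oxygen outside the ring and is bonded to both N1 and O6. C3 has a double bond to N7 and a single bond to O6. On the benzene ring, an acetyl group stands meta to the carbon that bears N1. The reactant as drawn has no formal charges.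

Two bonds break: C3-O6 and N1-C4. The ring opens at both of them, and C4 leaves with O6 and the carbonyl oxygen as a separate molecule, `O=[C:4]=[O:6]`. In that molecule C4-O6 rises to a double bond, and C4 has a double bond to each of its two oxygens. The other product, `C[C:3]#[N+:7][N-:1]c1cccc(C(C)=O)c1`, is an open chain running from the benzene ring through N1 and N7 to C3 and its methyl group. C3-N7 is drawn there as a triple bond. N7 bears a formal positive charge, and N1, bonded to N7 and a benzene carbon, bears a formal negative charge.

Nothing was optimised in a solvent model: the gas-phase geometries are kept, and the energy in such a model is computed on them as they are; one level serves throughout, B3LYP-D3(BJ)/def2-SVP, and the energies are electronic; as its zero a barrier has the reactant at its lowest located minimum. For this step the calculation gives a barrier of 53.6 kcal/mol in the gas phase and of 49.5 kcal/mol in a conductor-like polarizable continuum model of acetonitrile, and the shift is -4.1 kcal/mol. Among the steps counted for the class, 111 in all, the median of the shifts is -4.0 kcal/mol, and -5.4 kcal/mol to -2.7 kcal/mol is the span of eight in ten; this step, itself counted, lies within that span. Should a further step of the class come up, the estimate of the barrier in the conductor-like model of acetonitrile is the value in the gas phase less 4.0 kcal/mol; the margin that goes with the estimate is 1.4 kcal/mol, the farthest that the span runs from its median; the margin is as wide as the shift scatters in the class and says nothing of a model's accuracy. With this step's own numbers the rule reads 53.6 kcal/mol less 4.0 kcal/mol, or 49.6 kcal/mol, beside 49.5 kcal/mol computed in the conductor-like model of acetonitrile; the two lie 0.1 kcal/mol apart, inside the margin; with nothing taken off the gap would be 4.1 kcal/mol.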